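`[N-:4]=[N+:2]=[O:3].C[C:5](C)=[CH:6]C1CCC1`

Study notes, nitrous oxide and an alkene. Five atoms make up the ring in which the bonds change; going round, they are O3, N2, N4, C6 and C5. The reaction as drawn: `[N-:4]=[N+:2]=[O:3].C[C:5](C)=[CH:6]C1CCC1>>C[C:5]1(C)[O:3][N:2]=[N:4][C@H:6]1C1CCC1`. As drawn, from left to right, this step is a 1,3-dipolar cycloaddition of nitrous oxide to an alkene.

Left side. `[N-:4]=[N+:2]=[O:3]` is a chain of three atoms with N2 in the middle. N2 carries the formal positive charge, N4 sits at one end of the chain with the formal negative charge, and O3 sits at the other end. In `C[C:5](C)=[CH:6]C1CCC1` the double bond joins C5 and C6. C5 bears two methyl groups. C6 bears one hydrogen and the cyclobutyl group.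

Right side. In `C[C:5]1(C)[O:3][N:2]=[N:4][C@H:6]1C1CCC1` O3 is bonded to C5 and N4 is bonded to C6, so a ring closes. O3-C5 forms and N4-C6 forms: two new bonds in the same step, each tying one end of the chain to one carbon of the former double bond. C5-C6 drops to a single bond, and O3-N2 drops to a single bond. The formal charges on N2 and N4 are gone in this drawing. C5 now carries O3, C6 and its two methyl groups; C6 carries N4, C5, the hydrogen and the cyclobutyl group, and it is drawn with a defined configuration.

Conventions for these notes: what follows is electronic energy at B3LYP-D3(BJ)/def2-SVP in the gas phase, with each barrier counted from the complex of the two partners, wherever nothing else is named. Also, by bond order is meant the Wiberg bond order in the IAO basis, by charge the IAO charge.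

On the path, the pairs to watch are O3 with C5 and N4 with C6. 1% of the way along the stretch of the path in which the bonds change, the electronic energy at B3LYP-D3(BJ)/def2-SVP in the gas phase lies 15.0 kcal/mol above the complex of the two partners; O3-C5 measures 2.50 Å (bond order 0.04), N4-C6 measures 2.45 Å (0.06).

Where does the transition state lie? The transition state lies at 42% of the stretch of the path in which the bonds change. How high does it stand? The calculation finds a barrier that comes to 26.4 kcal/mol in electronic energy above the complex of the two partners at B3LYP-D3(BJ)/def2-SVP in the gas phase. Right beside it goes a barrier that comes to 30.5 kcal/mol in electronic energy above the complex of the two partners at ωB97M-V/def2-TZVP//B3LYP-D3(BJ)/def2-SVP in the gas phase.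

How far have the two forming bonds come at that point? The two forming bonds have made 38% of their change in bond order at the transition state, on average: by that measure (under 40% early, over 60% late) it is early; where it lies on the way, in per cent of the stretch, is another measure. Along the path the bonds change in one stage.

Next look: O3-C5 and N4-C6 again, the two bonds that close the ring. 73% of the way along the stretch of the path in which the bonds change, the electronic energy at B3LYP-D3(BJ)/def2-SVP in the gas phase lies 15.6 kcal/mol above the complex of the two partners; O3-C5 measures 1.87 Å (bond order 0.59), N4-C6 measures 1.70 Å (0.80). The path goes on beyond the point at 73% of that stretch: the energy there is still 20.7 kcal/mol above the minimum at the product end of the path. The optimised structures give a reaction energy that comes to -5.1 kcal/mol in electronic energy between the minima at the two ends of the path at B3LYP-D3(BJ)/def2-SVP in the gas phase.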